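`n1(CC#N)c(-c2cc(O)cc(c2)C)c(-c2cc[n:6]c(-c3ccc[cH:4][c:1]3[NH:8][C:7]([CH3:5])=[O:2])c2)cn1`

A methyl group, C5, and a carbonyl oxygen, O2, sit on C7, while the hydrogen H8 and the benzene ring carbon C1 sit on N8, in `n1(CC#N)c(-c2cc(O)cc(c2)C)c(-c2cc[n:6]c(-c3ccc[cH:4][c:1]3[NH:8][C:7]([CH3:5])=[O:2])c2)cn1`. The ring carbon bonded to C1 carries a pyridine ring, and the pyridine nitrogen N6 lies beside the carbon that joins these rings. Further along, the pyridine ring bears a pyrazole ring, which holds a cyanomethyl group on nitrogen and a phenyl ring with hydroxy and methyl substituents. The motion is a rotation around the carbon-nitrogen bond of an N-aryl amide. The drawing leaves the path open. Which group ends up beside O2? How far does C7-N8 stretch on the way, and does C7-O2 answer? Do the bonds at N8 stay in a common plane? Does H8 remain within reach of N6 at the top of the barrier, or does it leave earlier? Does the benzene ring keep its place about N8-C1? What does the turn cost, and does the final form lie above or below the start? OrbMol v2 (a neural network potential) provided coordinates and energies. In the starting form C1 stands on the side of O2, and in the final form H8 does. The turn is read from the dihedral angles. The dihedral angle O2-C7-N8-H8 goes from about 180° through 72° at the top of the barrier to about 10°. The dihedral angle O2-C7-N8-C1 goes from about 0° in the starting form to -77° at the top of the barrier and to about 165° in the final form. At the top of the barrier C1 and H8 straddle the carbonyl plane and lean toward O2. The amide core comes next. C7-N8 is 1.37 Å in the starting form, 1.44 Å at the top of the barrier and 1.38 Å in the final form. At the top of the barrier C7-O2 reads 1.20 Å; it is 1.22 Å in the starting form and 1.22 Å in the final form. C7-C5 runs from 1.51 Å through 1.50 Å at the top of the barrier to 1.50 Å. The sum of the three bond angles at N8 moves from 360° through about 355° at the top of the barrier to 354°. The potential approximates ωB97M-V/def2-TZVPD. The pyridine nitrogen enters the account here. H8···N6 stands at 1.9 Å at the top of the barrier, against 1.9 Å in the starting form and 3.2 Å in the final form. N8-C1 turns as well on the way: the tilt about N8-C1, counted from flat, moves from about 20° through about 25° at the top of the barrier to about 85°. Energies come last. Barriers start from the starting form, as gas-phase electronic energy. This step carries a barrier of 17.3 kcal/mol. The barrier belongs to a single starting conformer. The step ends 4.7 kcal/mol above its start. The final form faces a return barrier of 12.6 kcal/mol. Only one of the two ways over the top was followed.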